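The groups on the reacting atoms can be read straight off the drawing: `CCS/[CH:5]=[CH:2]/[CH:7]=[CH2:3].C[C:4]#[C:8]C#N>>CCS[C@H:5]1[CH:2]=[CH:7][CH2:3][C:8](C#N)=[C:4]1C`. As drawn, from left to right, this step is a Diels-Alder reaction with an alkyne as the dienophile. The diene is a chain of four carbons, C5, C2, C7 and C3, with double bonds at C2-C5 and C3-C7 and a single bond at C7-C2. One end, C5, bears an ethylthio group attached through sulfur, along with one hydrogen; the other end, C3, is a methylene end with no substituent. The alkyne has its triple bond between C4 and C8, where C4 carries a methyl group and C8 a cyano group. Two new bonds form, C3-C8 and C5-C4. C2-C5 drops to a single bond, C3-C7 drops to a single bond, and C7-C2 rises to a double bond. C8-C4 drops from a triple to a double bond. The product has a new ring of six carbons: C5 is now a saturated ring carbon holding the ethylthio group and a hydrogen, C3 is a ring methylene, and the cyano and methyl groups sit on the ring double bond. Geometries from B3LYP-D3(BJ)/def2-SVP; on them electronic energies in the gas phase, barriers from the separated molecules. This step's barrier reads 28.5 kcal/mol at B3LYP/def2-SVP and 17.5 kcal/mol at B3LYP-D3(BJ)/def2-SVP, a move by -11.0 kcal/mol. Over 377 steps of the class, computed alike, that change has a median of -9.7 kcal/mol; its middle eight tenths run from -11.3 kcal/mol to -8.0 kcal/mol: this step lies inside that span. Take the barrier at B3LYP/def2-SVP of a next step computed alike and add the median of its class; the barrier at B3LYP-D3(BJ)/def2-SVP should lie within 1.7 kcal/mol of that: among the steps counted the allowance covered eight of ten or more. If nothing is added, this step's barrier at B3LYP/def2-SVP is 11.0 kcal/mol off the one at B3LYP-D3(BJ)/def2-SVP; after the median is added the sum, 18.8 kcal/mol, stands 1.3 kcal/mol away, within the allowance. This step belongs to the 377 steps counted.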